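Picture yourself in the forecaster's seat. What lay on the desk? Only the drawn reactant `CO[C:8]([O:1][C@H:6](Cl)[CH:7]=[CH2:3])=[CH2:5]`, the drawn product `CO[C:8](=[O:1])[CH2:5][CH2:3]/[CH:7]=[CH:6]\Cl`, the list of bonds that change and the word that the six reacting atoms sit in a boat. What was missing? Every number of the calculation.

Read the structures yourself. O1 links C8 to C6. C8 carries a methoxy group and a double bond to the methylene carbon C5. C6 carries chlorine and the vinyl group made of C7 and C3. On the way to the product C5-C3 forms and O1-C6 breaks. C8-O1 rises to a double bond, and C6-C7 rises to a double bond. C5-C8 drops to a single bond, and C7-C3 drops to a single bond. An ester with a chloroalkene at the end of its chain is what you are left with.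

How did the forecast run from there? The forecaster reasoned that the lone pair of the methoxy group would feed the growing carbonyl at C8, so that the breaking of the bond to oxygen should be helped along. It reasoned that chlorine on C6 would pull against positive charge while its lone pairs could give some back, and it expected the bond to oxygen to be somewhat easier to stretch. The forecaster argued that the driving force should be large, since a strong carbonyl would form. Even so, it guessed a transition state in the middle of the path. For the geometry the forecaster pictured a dissociative boat, so both changing distances should be stretched beyond those of a tighter chair. For the barrier it assumed a usual chair value for donor-substituted cases, and it expected the boat to cost extra through eclipsing and poorer overlap between the two allylic halves.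

Now to the optimised saddle point, one bond at a time. How far apart are the two carbon ends? The structure has C5-C3 measuring 2.56 Å at the transition state, against C5-C3 measuring 1.54 Å at the product end of the path. On that distance, the blind forecast of 2.30 Å for C5-C3 at the transition state is 0.26 Å shorter than the calculated value. And the bond to oxygen? It starts with O1-C6 measuring 1.39 Å at the reactant end of the path, and the saddle point shows O1-C6 measuring 1.86 Å at the transition state. The forecast of 2.05 Å for O1-C6 is 0.19 Å longer than the calculated value.

Lengths are one gauge of how far a bond has come; bond orders are another. A word on terms: by bond order is meant the Wiberg bond order in the IAO basis, by charge the IAO charge, at B3LYP-D3(BJ)/def2-SVP. On that gauge C5-C3 has made 23% of its change in bond order at the transition state, while O1-C6 has made 53% of its change in bond order. For the pair, the two forming and breaking bonds have made 38% of their change in bond order on average. Where on the path does that put the saddle point? Here the blind forecast that the transition state would be central does not hold: the transition state is early.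

What remains is the height of the climb. The convention for it: what follows is free energy (harmonic, 1 M) at ωB97M-V/def2-TZVP on geometries from B3LYP-D3(BJ)/def2-SVP in the gas phase wherever nothing else is named, with each barrier counted from the reactant at its lowest located minimum. For this boat the calculation arrives at a barrier in free energy (harmonic, 1 M) above the reactant at its lowest located minimum at ωB97M-V/def2-TZVP//B3LYP-D3(BJ)/def2-SVP in the gas phase that comes to 30.3 kcal/mol. Set against this number, the blind forecast of 29.0 kcal/mol for the barrier in free energy (harmonic, 1 M) above the reactant at its lowest located minimum at ωB97M-V/def2-TZVP//B3LYP-D3(BJ)/def2-SVP in the gas phase lies 1.3 kcal/mol under the calculated value and counts as a hit.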